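`CC(C)[C:8]#[N+:7][N-:3][CH:4]=[CH2:2]`

What sits on the reacting atoms as drawn? The reacting atoms form an open chain of five, C8, N7, N3, C4 and C2. An isopropyl group stands on C8 at one end of that chain, and C8 carries no hydrogen. At the other end stands C2, a terminal methylene carbon. The reaction as drawn is `CC(C)[C:8]#[N+:7][N-:3][CH:4]=[CH2:2]>>CC(C)[C:8]1=[N:7][N:3]=[CH:4][CH2:2]1`.

As drawn, from left to right, this step is a 1,5-electrocyclisation of an N-vinyl nitrile imine.

Where do the formal charges and the remaining hydrogens lie in the reactant? N7 bears the positive formal charge and N3 the negative one. Neither nitrogen carries a hydrogen or any substituent outside the chain. C4 bears one hydrogen and links N3 to C2, with a single bond to N3 and a double bond to C2. N7 is joined to C8 by a triple bond.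

Which bonds change between the two structures? C8-C2 forms, and this new bond joins the two ends of the chain. N3-C4 rises to a double bond. C4-C2 drops to a single bond. C8-N7, a triple bond in the reactant, stands as a double bond in the product.

What is new in the product? It holds a five-membered ring of three carbons and two nitrogens, and it carries no formal charge. C8 now bears C2, N7 and the isopropyl group. C2 bears C8, C4 and its two hydrogens. C4 bears its one hydrogen and has N3 as a double-bonded neighbour.

On geometries from B3LYP-D3(BJ)/def2-SVP throughout: electronic energies in the gas phase, with barriers from the reactant at its lowest located minimum.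

17.7 kcal/mol at M06-2X/def2-TZVP, 13.9 kcal/mol at ωB97M-V/def2-TZVP: this step's barrier moves by -3.8 kcal/mol between the two.

For that change the class's median is -4.1 kcal/mol over 99 steps computed alike; eight of ten lie between -5.1 kcal/mol and -3.7 kcal/mol; this step lies inside that span.

Add the class's median to a barrier at M06-2X/def2-TZVP: in eight of ten or more of these steps the sum lay within 1.0 kcal/mol of the barrier at ωB97M-V/def2-TZVP; on a next step of the class allow for as much.

This step's own sum, 13.6 kcal/mol, misses its barrier at ωB97M-V/def2-TZVP by 0.3 kcal/mol: within the allowance; with nothing added the two barriers lie 3.8 kcal/mol apart; this step is one of the 99 steps counted.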